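`C[CH3:7].N[C:9](N)=[N:1]O`

Two amino groups sit on C9, a hydroxyl group sits on N1, and C7 carries a methyl group and H7: `C[CH3:7].N[C:9](N)=[N:1]O>>C[CH2:7][C:9](N)(N)[NH:1]O`. This step is classed by the bonds that change in it: a carbon-carbon bond forms, a hydrogen-nitrogen bond forms, a carbon-hydrogen bond breaks and a carbon-nitrogen double bond becomes a single bond; the other members are steps that start from two molecules, taken from a public data set and computed anew, that share this pattern. The sorting looks at the changing bonds and at which of them share an atom, at nothing beyond in the molecules; the members hold up to 10 non-hydrogen atoms. One molecule is ethane, `C[CH3:7]`: two carbons joined by a single bond, each bearing three hydrogens, with C7 as one of those carbons and H7 as one of its hydrogens. The other, `N[C:9](N)=[N:1]O`, has C9 at its centre, with three nitrogen neighbours: the two amino groups through single bonds and N1 through a double bond. N1 bears the hydroxyl group through a nitrogen-oxygen single bond and carries no hydrogen as drawn, and C9 carries none either. Neither molecule has a formal charge as drawn. C7-H7 breaks, C7-C9 forms at the carbon end of the double bond, H7-N1 forms at its nitrogen end, and C9-N1 drops to a single bond, all in the same step. At the saddle point, C7, H7, N1 and C9 form a ring of four atoms. The product, `C[CH2:7][C:9](N)(N)[NH:1]O`, is one molecule in which C9 bears an ethyl group, the two amino groups and N1, all through single bonds, and N1 bears the former H7 as a new substituent. One level throughout, B3LYP-D3(BJ)/def2-SVP, geometries and harmonic frequencies included; 298.15 K, ideal gases at 1 atm each; in this class two molecules meet at the saddle point; each barrier is taken from the separated molecules. A Gibbs free energy of activation adds to the electronic barrier the changes in zero-point energy, thermal enthalpy and, times minus the temperature, entropy. The electronic barrier of this step, 76.2 kcal/mol, becomes 83.4 kcal/mol in free energy: the correction amounts to +7.2 kcal/mol. Two molecules become one unit at the saddle point, so free motion turns into vibration: the entropy term alone comes to +10.0 kcal/mol. 75 of this class's steps give a median correction of +9.0 kcal/mol; their middle four fifths span +7.4 kcal/mol to +11.2 kcal/mol; the step told here lies under that range. Adding 9.0 kcal/mol to the electronic barrier of each of these steps gave the one in free energy to within 2.2 kcal/mol in at least four cases in five: the margin to keep. The rule's answer for this step is 85.2 kcal/mol, the calculated barrier 83.4 kcal/mol; they part by 1.8 kcal/mol: inside the margin; the margin is the greater distance from the median to an end of the range, so a step past the end nearer the median may still fall inside it.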